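The bonds to make in `C1C[N+:3]([O-:1])=[CH:4]C1.C[N:2]=[CH2:6]>>C[N:2]1[O:1][N:3]2CCC[C@H:4]2[CH2:6]1` are C4-C6 and O1-N2. As drawn, from left to right, this step is a 1,3-dipolar cycloaddition of a nitrone to an imine. This way round is one of two ways in which these two partners could add; calculation alone does not settle which way such partners take in an experiment. On the left, `[O-:1][N+:3]1=[CH:4]CCC1` is a five-membered ring of N3, C4 and three methylene carbons. N3 carries the formal positive charge and O1 the formal negative one; N3 is double-bonded to C4, which holds one hydrogen. The partner `[CH2:6]=[N:2]C` is the imine: C6 is a methylene end, double-bonded to N2, and N2 bears a methyl group. No atom pair comes apart as drawn: C4-N3 drops to a single bond, and C6-N2 drops to a single bond. On the right, `C[N:2]1[CH2:6][C@@H:4]2CCC[N:3]2[O:1]1` is one molecule with no formal charges, made of two five-membered rings that share the C4-N3 bond. The new ring runs N2, O1, N3, C4, C6. In this product C4 is a stereocentre, bearing hydrogen, N3, C6 and a ring methylene. Both levels are run on one set of geometries, from B3LYP-D3(BJ)/def2-SVP; electronic energies in the gas phase are used throughout; a reaction energy is the difference between the separate, relaxed molecules of the two sides. From B3LYP-D3(BJ)/def2-SVP to B3LYP-D3(BJ)/def2-TZVP this step's reaction energy goes from 1.2 kcal/mol to 7.4 kcal/mol; the shift is +6.2 kcal/mol. In this class, with 73 steps counted, the shift has its median at +7.7 kcal/mol; +6.9 kcal/mol to +9.6 kcal/mol holds eight of ten; this step, not one of those counted, lies under that span. For a further step of this class, the reaction energy at B3LYP-D3(BJ)/def2-TZVP is estimated as the one at B3LYP-D3(BJ)/def2-SVP plus 7.7 kcal/mol, give or take 1.9 kcal/mol, that span's farthest reach from its median; the margin tells how well the one level can stand in for the other in this class, not how accurate either is. For this step the rule yields 1.2 kcal/mol plus 7.7 kcal/mol, that is 8.9 kcal/mol, against 7.4 kcal/mol at B3LYP-D3(BJ)/def2-TZVP; 1.5 kcal/mol apart, inside the margin; a step beyond the span's end nearer the median can still lie inside the margin, which is the span's longer side. B3LYP-D3(BJ)/def2-TZVP puts this step's reaction energy too high: on the same geometries ωB97M-V/def2-TZVP gives -2.8 kcal/mol. Whether the step is uphill or downhill therefore depends on the level.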